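Look first at what sits around the reacting atoms in `[H]/N=[C:7](/[N:5]=[CH:1]\[CH3:4])[CH:8](C)C`. C4 is a methyl carbon, and H4 is one of its hydrogens. C4 is bonded to C1, which is drawn with a double bond to N5. N5 is singly bonded to C7, and C7 also bears an imine nitrogen and the isopropyl carbon C8 with its two methyl groups. Which bonds have to change to reach `C[CH2:8]C` and `N=[C:7]=[N:5][CH:1]=[CH2:4]`? C8-H4 forms, C4-H4 breaks and C8-C7 breaks. In the drawings C4-C1 rises to a double bond, C1-N5 drops to a single bond, and C7-N5 rises to a double bond. The reacting atoms form a ring of six atoms at the transition state.

What would you guess with only the drawings in hand? The forecaster reasoned that the leaving group is a plain alkyl group, so that the carbon-carbon bond to be broken should be strong and unpolarised. It thought that no heteroatom would steady the departing fragment. The forecaster mistakenly judged the methyl hydrogen to be unactivated (it is in fact α to the C1-N5 double bond), and it expected a cumulated product to repay little, so it expected a high barrier. It pictured the hydrogen at equal distances from its two carbons. The forecaster argued that at equal lengths the breaking bond would have lost more bond order than the forming one had won, so that C4-H4 should be the further along of the two.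

Bond orders (Wiberg, IAO basis) and IAO charges are ours, at B3LYP-D3(BJ)/def2-SVP on the geometries of the RGD1 data set. The saddle point and the energies are that set's own: electronic energies at B3LYP-D3/TZVP in the gas phase, each side as the set optimised it, each molecule on its own. The set assigned the saddle point to this reaction with a trained classifier, and it reports no path followed from it at a DFT level.

Where does the hydrogen sit at the saddle point? The optimised structure answers: C8-H4 at the transition state, 1.58 Å, is longer than C4-H4, 1.28 Å. On the forming bond, the blind forecast of 1.40 Å for C8-H4 at the transition state was 0.18 Å too short. The forecast of 1.40 Å for C4-H4 was 0.12 Å too long, which counts as a hit. How far has each of these two come? In bond-order terms, C8-H4 has made 34% of its change in bond order, and C4-H4 has made 40% of its change in bond order. For this pair of bonds to H4: the blind forecast that C4-H4 would be further along than C8-H4 at the transition state has the numbers leaning in its favour: they put C4-H4 ahead, though not by enough on every measure for a firm call.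

And the heavy-atom bond? You find C8-C7 at 2.50 Å at the transition state, and C8-C7 has made 69% of its change in bond order. At the transition state, C8-C7 is further along than C4-H4. Over all three bonds, the three forming and breaking bonds have made 48% of their change in bond order on average at the transition state.

Now, how high is the climb? The calculation gives a barrier above the reactant that comes to 77.4 kcal/mol. As for the height, the blind forecast of 50.0 kcal/mol for the barrier was 27.4 kcal/mol too low. Comparing the two sides gives a reaction energy of 18.5 kcal/mol. For the way back you have a reverse barrier above the separate products that comes to 58.9 kcal/mol.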